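`C/[N+:4]([CH2-:3])=[CH:8]\[C:6](C)=O.CCO[C:9]#[CH:7]>>CCO[C:9]1=[CH:7][C@@H:8]([C:6](C)=O)[N:4](C)[CH2:3]1`

`C=C/[CH:8]=[N+:4](\C)[CH2-:3].CCO[C:9]#[CH:7]>>C=C[C@@H:8]1[N:4](C)[CH2:3][C:9](OCC)=[CH:7]1`

Taken from left to right as drawn, each of the two reactions is a 1,3-dipolar cycloaddition of an azomethine ylide to an alkyne.

One change separates the two: the acetyl member has an acetyl group on C8, and the vinyl member has a vinyl group there. Left-hand side, in both members: an azomethine ylide and an alkyne as separate molecules. The ylide is a chain of C3, N4 and C8, with a formal minus charge on the methylene carbon C3, a formal plus charge on N4, a methyl group on N4, and a double bond from N4 to C8. The alkyne has a hydrogen on C7 and an ethoxy group on C9. Right-hand side: one molecule with no formal charges, built on a five-membered ring of N4, C3, C9, C7 and C8. Two bonds form, C8-C7 and C3-C9, and they close the ring. No bonded pair of atoms comes apart. C7-C9 is triple on the left and double on the right; C8-N4 is double on the left and single on the right. Note for later: the changed group sits directly on C8, an atom whose bonds change, on both sides. On the left, C8 is the ylide end double-bonded to N4; on the right, it is the ring carbon between N4 and C7. In the acetyl member, the carbonyl carbon C6 is the group's point of attachment.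

Either member's reaction energy is a difference between the separate, relaxed molecules of the two sides: right-hand side less left-hand side; only the level changes; the reaction energies stay electronic and in the gas phase; the four numbers rest on the structures optimised at B3LYP-D3(BJ)/def2-SVP; lower means further towards the negative; at 1.0 kcal/mol or less apart, two reaction energies are too close to call.

At B3LYP-D3(BJ)/def2-SVP, -80.8 kcal/mol is computed as the reaction energy of the acetyl member, -87.3 kcal/mol as that of the vinyl member: the vinyl member is lower in reaction energy by 6.5 kcal/mol.

Taken at B3LYP-D3(BJ)/def2-TZVP, the reaction energy is -74.3 kcal/mol in the acetyl member's case and -80.7 kcal/mol in the vinyl member's; the two differ by 6.4 kcal/mol, with the vinyl member the lower.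

Subtracting the acetyl member's reaction energy from the vinyl member's gives the energy of a formal exchange: the vinyl member's reaction forwards, the acetyl member's backwards.

As the level changes, the acetyl member's reaction energy shifts by +6.5 kcal/mol, the vinyl member's by +6.6 kcal/mol; the difference was -6.5 kcal/mol and becomes -6.4 kcal/mol: a change of 0.1 kcal/mol.

For this class the count runs over 876 pairs, which draw on 582 reactions: a pair's difference changes by a median of 0.4 kcal/mol, against 7.4 kcal/mol for a reaction energy alone, both as sizes; in eight pairs out of ten the change is 0.9 kcal/mol or less; a lower member is named at B3LYP-D3(BJ)/def2-SVP in 763 pairs; at B3LYP-D3(BJ)/def2-TZVP that member stays lower in 738, gives way in none, and the call is too close in 25; this pair was itself counted for the class.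

Given a further pair from this class, the difference at B3LYP-D3(BJ)/def2-TZVP can be put equal to the one at B3LYP-D3(BJ)/def2-SVP, a rule that is off by 0.9 kcal/mol or less eight times out of ten; the ranking is kept in 738 of 763 ranked pairs; one reaction energy alone shifts by 7.4 kcal/mol in the median, at least double the 0.4 kcal/mol of a difference; what is measured is the change of level, not the error of either level.

In this pair the difference changes by 0.1 kcal/mol, within the rule's 0.9 kcal/mol; and the vinyl member keeps the lower reaction energy from B3LYP-D3(BJ)/def2-SVP to B3LYP-D3(BJ)/def2-TZVP.

How often such an estimate holds was counted on some computed cases of the class; for further cases it may hold less often.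

On the same geometries the more reliable ωB97M-V/def2-TZVP gives reaction energies of -86.1 kcal/mol for the acetyl member and -94.0 kcal/mol for the vinyl member.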